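I read this one the way I read any scheme, starting with what sits where: `Fc1ccc([C:10]#[N+:3][N-:8][C:5]2=[C:4]([CH3:6])CCC2)cc1>>Fc1ccc(/[CH:10]=[N:3]/[N:8]=[C:5]2/CCC[C:4]2=[CH2:6])cc1`. On the left, C10 is the end carbon of the chain and carries the para-fluorophenyl ring. C10 is triple bonded to N3, which bears the formal plus charge. N3 is joined to N8, which bears the formal minus charge. N8 sits on C5, and C5 is double bonded to C4. The ring in the drawn reactant has five carbons. C4 carries the methyl group, whose carbon is C6, and H6 is one of the three hydrogens on C6.

On the right, the former H6 sits on C10, next to the same para-fluorophenyl ring. C6 has become a methylene end on C4, and the ring now carries N8 on C5 through a double bond.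

As drawn, from left to right, this step is a [1,6] shift of hydrogen from a methyl group, cis to the dipole on the far carbon of the vinyl group, to the nitrile carbon of an N-vinyl nitrile imine, giving an azine. This shift is one of two rival steps of this nitrile imine, and this calculation does not show it to beat the other, ring closure to a 4H-pyrazole.

Reading the two sides against each other, H6-C6 breaks and H6-C10 forms. C6-C4 rises to a double bond, C5-N8 rises to a double bond, and C4-C5 drops to a single bond. N3-C10 is drawn triple on the left and double on the right.

Now to the calculation, and to the terms its numbers come in. Unless something else is named, barriers are counted from the minimum at the reactant end of the path and given in electronic energy, in the gas phase, at B3LYP-D3(BJ)/def2-SVP. By bond order is meant the Wiberg bond order in the IAO basis.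

The atoms to watch are H6, C6 and C10, and here at 8% of the stretch of the path in which the bonds change, the electronic energy at B3LYP-D3(BJ)/def2-SVP in the gas phase is 11.9 kcal/mol above the minimum at the reactant end of the path, with H6-C10 at 1.96 Å (bond order 0.06), H6-C6 at 1.11 Å (0.89).

How high a climb does H6 face on its way from C6 to C10? The calculation gives a 22.4 kcal/mol barrier at B3LYP-D3(BJ)/def2-SVP in the gas phase, in electronic energy, above the minimum at the reactant end of the path. Beside it stands a 24.5 kcal/mol barrier at ωB97M-V/def2-TZVP//B3LYP-D3(BJ)/def2-SVP in the gas phase, in electronic energy, above the minimum at the reactant end of the path.

Where does the transition state lie? The two forming and breaking bonds have made 48% of their change in bond order at the transition state, on average: by that measure (under 40% early, over 60% late) it is central; where it lies on the way, in per cent of the stretch, is another measure. On that other measure, 50% of the stretch of the path in which the bonds change lies before the transition state. Along the path the bonds change in one stage.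

Now look at H6-C10 and H6-C6 again: at 50% of the stretch of the path in which the bonds change, the electronic energy at B3LYP-D3(BJ)/def2-SVP in the gas phase is 22.4 kcal/mol above the minimum at the reactant end of the path, with H6-C10 at 1.38 Å (bond order 0.43), H6-C6 at 1.35 Å (0.49). The path goes on beyond the point at 50% of that stretch: the energy there is still 46.5 kcal/mol above the minimum at the product end of the path. For the whole step, the calculation gives a reaction energy of -24.1 kcal/mol at B3LYP-D3(BJ)/def2-SVP in the gas phase, in electronic energy, between the minima at the two ends of the path.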